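The bonds to make in `C/[CH:9]=[N:5]\O.N/[N:7]=[CH:4]/N>>C[CH:9]1[N:5](O)[CH:4](N)[N:7]1N` are C9-N7 and N5-C4, while C9-N5 and C4-N7 each drop to a single bond. By its class are meant the steps of two public data sets, computed anew, that share its pattern of bonds formed, broken and changed in order between the same elements.

Set the two molecules side by side and the job is plain to read. The left-hand molecule, `C/[CH:9]=[N:5]\O`, is an oxime built on two carbons. C9 carries a methyl group and one hydrogen, and it is double-bonded to N5, which carries a hydroxyl group. The right-hand molecule, `N/[N:7]=[CH:4]/N`, has a single carbon, C4, with one hydrogen and an amino group. C4 is double-bonded to N7, which carries a second amino group. So each molecule brings one carbon-nitrogen double bond, and each of those double bonds has a carbon end and a nitrogen end. The pairing runs carbon to nitrogen twice: C9 joins N7, and N5 joins C4. Nothing leaves. Neither molecule carries a formal charge, no hydrogen changes its atom, and the eight heavy atoms of the two starting molecules all turn up in `C[CH:9]1[N:5](O)[CH:4](N)[N:7]1N`. That product is a saturated ring in which C9, N5, C4 and N7 stand in turn, carbon and nitrogen alternating, with no double bond left anywhere. The ring carbons C9 and C4 now carry the methyl group and an amino group, each beside its hydrogen, and the ring nitrogens N5 and N7 carry the hydroxyl group and the other amino group.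

Gas phase, electronic energies, barriers from the separated molecules; the geometries come from B3LYP-D3(BJ)/def2-SVP. 54.6 kcal/mol at B3LYP/def2-SVP, 47.8 kcal/mol at B3LYP-D3(BJ)/def2-SVP: this step's barrier moves by -6.8 kcal/mol between the two. The class's own record, 31 steps computed alike: a median move of -6.5 kcal/mol, eight of ten from -6.9 kcal/mol to -5.5 kcal/mol: this step lies inside that span. For a next step of this class computed alike: add the class's median to the barrier at B3LYP/def2-SVP and allow for 1.0 kcal/mol: in eight of ten or more of these steps the sum lay that near the barrier at B3LYP-D3(BJ)/def2-SVP. On this step itself 54.6 kcal/mol with the median added gives 48.1 kcal/mol, 0.3 kcal/mol from the 47.8 kcal/mol at B3LYP-D3(BJ)/def2-SVP: within that allowance; taken as it is, the barrier at B3LYP/def2-SVP misses that at B3LYP-D3(BJ)/def2-SVP by 6.8 kcal/mol; this step is itself among the 31 steps counted.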